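`CC[C@@:8]1(c2ccccc2OC)[CH2:2][C:5](=O)[O:3]1`

C8 carries an ethyl group and an aryl ring, and that aryl ring has a methoxy group ortho to its point of attachment. C8 is also a stereocentre, drawn with one definite configuration. Its two remaining bonds go to C2, a methylene carbon, and to O3, a ring oxygen. C5 is bonded to both C2 and O3 and carries a carbonyl oxygen, which has no label. The step, with its reacting atoms labelled, is `CC[C@@:8]1(c2ccccc2OC)[CH2:2][C:5](=O)[O:3]1>>CC[C:8](c1ccccc1OC)=[O:3].O=[C:5]=[CH2:2]`. The step drawn here, read from left to right, is a [2+2] cycloreversion of a beta-lactone to a ketene and a carbonyl compound.

The reactant `CC[C@@:8]1(c2ccccc2OC)[CH2:2][C:5](=O)[O:3]1` is one molecule with a four-membered ring that runs C8, C2, C5, O3 and back to C8. The six-membered aryl ring hangs from C8 and takes no part in the bond changes. All four bonds of the four-membered ring change. Two of them break, C2-C8 and O3-C5, and these are opposite edges of the ring. The remaining two edges stay as connections: C2-C5 rises to a double bond, and C8-O3 rises to a double bond. No hydrogen changes its place: C2 keeps its two hydrogens, and C5 keeps its carbonyl oxygen.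

Two molecules come out of the one. In the ketone `CC[C:8](=[O:3])c1ccccc1OC`, C8 now bears O3 as a carbonyl oxygen, the ethyl group and the aryl ring are its two other substituents, and the stereocentre is gone. In the ketene `[CH2:2]=[C:5]=O`, C5 now has double bonds to C2 and to its oxygen, and C2 is a terminal methylene end.

Both barriers count from the reactant at its lowest located minimum, at B3LYP-D3(BJ)/def2-SVP, with geometries and harmonic frequencies of that level, as an ideal gas at 298.15 K and 1 atm; in this class one molecule passes through the saddle point. A Gibbs free energy of activation adds to the electronic barrier the changes in zero-point energy, thermal enthalpy and, times minus the temperature, entropy. The barrier goes from 48.5 kcal/mol in electronic energy to 46.0 kcal/mol in free energy: by -2.5 kcal/mol. The entropy term alone comes to -0.5 kcal/mol: a single molecule keeps its translation and nearly all its rotation on the way to the saddle point. Four in five of 166 counted reactions of the class show a correction from -4.2 kcal/mol to -2.7 kcal/mol, median -3.4 kcal/mol; here it lies over that range. Taking 3.4 kcal/mol off the electronic barrier of each of these reactions gave the one in free energy to within 0.8 kcal/mol in at least four cases in five: the margin to keep. Here: 45.1 kcal/mol with the median correction, 46.0 kcal/mol by the calculation: 0.9 kcal/mol apart, outside the margin. On the same geometries the more reliable ωB97M-V/def2-TZVP gives this step an electronic barrier of 56.2 kcal/mol.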